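The forecaster's first thought on seeing the structures was that a three-atom dipole would add across a triple bond. I keep that thought in view and set the pieces out before I go on.

I start with what is drawn. The reaction is `[CH2:4]=[N+:3]=[N-:9].COC(=O)[C:5]#[C:2]C(F)(F)F>>COC(=O)[C:5]1=[C:2](C(F)(F)F)[CH2:4][N:3]=[N:9]1`. Partner A is `[CH2:4]=[N+:3]=[N-:9]`, which bears N3, C4 and N9, and partner B is `COC(=O)[C:5]#[C:2]C(F)(F)F`, which bears C2 and C5. The methylene carbon C4 sits at one end of the three-atom chain, N9 at the other end, N3 in the middle. On the alkyne, C2 bears the trifluoromethyl group and C5 bears the ester group. Two new bonds are needed. C4-C2 forms. N9-C5 forms. That gives a five-membered ring in the product, with two nitrogens next to each other.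

Now the forecaster's reasoning, step by step. The forecaster thought that both groups on the alkyne would pull electron density out of the triple bond. It reasoned that the dipole should react mainly through its carbon end. The forecaster argued that conjugate attack on the ester-conjugated alkyne should land on the carbon with the trifluoromethyl group. The bond from the methylene carbon was therefore expected to be the shorter of the two at the transition state, and the bond from nitrogen was expected to be noticeably longer. On the barrier, the forecaster reasoned that the electronic part should be small, since the alkyne's empty orbital would be lowered and the dipole would be reactive. It reasoned that tightening the complex into a cyclic arrangement would cost freedom of motion, and that this should add to the free energy. With long forming bonds and a triple bond only slightly bent, the forecaster pictured an early transition state.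

I turn to the geometry. My first question is how close C4 and C2 are at the saddle point. The optimised structure has a C4-C2 distance of 2.16 Å at the transition state. On that carbon-carbon contact, the forecast of 2.20 Å for C4-C2 came out 0.04 Å too long, which counts as a hit. I commit to that and move to the other end of the dipole. There I find an N9-C5 distance of 2.55 Å. The forecast of 2.60 Å for N9-C5 came out 0.05 Å too long, which counts as a hit. For scale, I note the finished ring, which shows a C4-C2 distance of 1.49 Å at the product end of the path and an N9-C5 distance of 1.43 Å.

Lengths are one gauge. Bond orders are another, and I need a convention for them: by bond order is meant the Wiberg bond order in the IAO basis, by charge the IAO charge, at B3LYP-D3(BJ)/def2-SVP. With that fixed, I ask how far each new bond has come. C4-C2 has covered 31% of the way to its product bond order at the transition state. N9-C5 has covered 15% of the way to its product bond order. I also want one figure for both, and on average the two forming bonds stand at 23% of their change in bond order. Where does that place the saddle point on the path? The blind forecast that the transition state would be early holds: the saddle point is early.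

What about the electrons that move between the two molecules? In the computed charges, partner A has given up 0.23 e of charge at the transition state. I leave it at that and go on.

The last question is the height of the climb. Before any energy I fix the convention: the level is ωB97M-V/def2-TZVP//B3LYP-D3(BJ)/def2-SVP in the gas phase and the energies are given in free energy (harmonic, 1 atm), unless something else is named; a barrier is counted from the complex of the two partners. I begin with the cost of bending each molecule into shape and what they get back from each other. In the calculation, the 11.0 kcal/mol of electronic energy to distort partner A, the 8.6 kcal/mol of electronic energy to distort partner B and the electronic interaction energy of -17.6 kcal/mol between them add up to the barrier of 2.0 kcal/mol in electronic energy above the separated molecules at B3LYP-D3(BJ)/def2-SVP in the gas phase. I note that and go on to the barrier that was asked for. The calculation arrives at a barrier of 13.0 kcal/mol in free energy (harmonic, 1 atm) above the complex of the two partners at ωB97M-V/def2-TZVP//B3LYP-D3(BJ)/def2-SVP in the gas phase. As to this height, the blind forecast of 17.0 kcal/mol for the barrier in free energy (harmonic, 1 atm) above the complex of the two partners at ωB97M-V/def2-TZVP//B3LYP-D3(BJ)/def2-SVP in the gas phase came out 4.0 kcal/mol too high.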